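Read from the drawing, the case is this: `CCn1c2c(c3c1ccc(N(C[CH:3]=[CH2:9])C(=O)C[C@H](C)CC(=O)Nc1ccc(C#N)cc1)[c:2]3)CCCC2>>CCn1c2c(c3c1ccc1[c:2]3[C@@H:3]([CH2:9])CN1C(=O)C[C@H](C)CC(=O)Nc1ccc(C#N)cc1)CCCC2`. C2 is an aromatic ring carbon that carries the radical and bears no hydrogen. One of its ring neighbours is a fusion carbon; the other bears a nitrogen atom. That nitrogen carries two further groups: an acyl group, which makes it an amide nitrogen, and the allyl chain. In this chain C3 is the inner alkene carbon, with one hydrogen and a methylene group that links it to the nitrogen, and C9 is the terminal methylene of the alkene. The cyano group stands on a separate aryl ring at the far end of the acyl chain, with no bond to any reacting atom.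

The step is a closure of a five-membered ring by an aryl radical at an allyl group. Comparing the two sides, C3-C2 forms and C9-C3 becomes a single bond. In the product the radical sits on C9, and no bond is drawn as breaking.

At the transition state, how far apart are C2 and C3, and how far has the alkene bond stretched? The calculation places C3-C2 at 2.28 Å at the transition state, with C9-C3 of length 1.35 Å in the transition structure. Set beside these are C9-C3 at 1.32 Å at the reactant end and C9-C3 at 1.48 Å at the path's end, and the ring bond appears as C3-C2 at 1.52 Å at the product end of the path.

How high is the barrier, and where does the step end? For the energies, gas-phase free energy (low modes after Grimme, at 298 K and 1 atm) is meant, counted from the reactant-side minimum. The source of energies and structures is OrbMol v2, which is a neural network potential. The computation finds a 5.5 kcal/mol barrier. For the step as a whole, it gives a reaction energy that comes to -30.5 kcal/mol between the two end minima. A single starting conformer underlies the barrier. The potential stands in for ωB97M-V/def2-TZVPD.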